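Let us put the step on the board: `Cc1cccc([C@@H]([C@@H]2CCCN(Cc3ccccc3)C2=O)[OH:2])c1.CC(C)[C:6](=O)[n+:5]1ccc(N2CCCC2)cc1.CC(=O)[O-:7]>>Cc1cccc([C@@H]([C@@H]2CCCN(Cc3ccccc3)C2=O)[O:2][C:6](=O)C(C)C)c1.CC(=O)[OH:7].c1c[n:5]ccc1N1CCCC1`.

The forecaster thought that the acetate would act as a general base. It reasoned that the reactants should lie in the gas phase as a tight contact ion pair, with the acetate held close to the cationic ring. It argued that part of that electrostatic stabilisation would have to be given up. It reasoned that charge would be neutralised across the step and that the process should be strongly driven. The forecaster judged that this should keep the barrier down. The forecaster reasoned that the pyrrolidine donor would stabilise the pyridinium and make it a less reactive acylating agent. It expected the isopropyl group next to C6 and the branched secondary alcohol to add to the barrier as the carbon became tetrahedral.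

The forecaster reasoned that acetate should be a strong base in the gas phase, so the proton should lie toward O7. It thought that O2 would become nucleophilic only on losing much of its proton, and it expected H2 to lie past the midpoint, close to O7. The forecaster expected O2-C6 to be substantially formed but longer than a normal single bond because the carbonyl should be only partly pyramidalised and the leaving group should remain attached.

Now we look at the board itself. In the substrate, O2 carries H2 and stands on the benzylic carbon. In the isobutyryl pyrrolidinopyridinium, C6 is the carbonyl carbon bonded to N5, and N5 bears the formal positive charge. Between the drawn sides, O2-C6 forms and H2-O7 forms, while C6-N5 breaks and O2-H2 breaks.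

The drawing shows an acyl transfer from an acyl pyridinium ion to an alcohol, with a carboxylate taking the proton.

The neural network potential OrbMol v2 provided both energies and geometries. The potential imitates ωB97M-V with def2-TZVPD. Every electronic energy includes a correction from a small network taught on similar steps at the potential's target DFT level. For what comes next, counting starts at the minimum on the reactant side, with gas-phase electronic energy; at the start of the path the molecules form one complex.

Across the whole step we have a reaction energy of -23.8 kcal/mol between the minima at either end, the products staying together as one complex. How large is the barrier? The computation returns a 5.8 kcal/mol barrier, and the blind guess of 11.0 kcal/mol for the barrier turned out 5.2 kcal/mol too high. The barrier starts from one conformer and arrangement of the partners, and a lower one may exist.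

Now we take the saddle point one bond at a time. GFN2-xTB yielded the Wiberg bond orders. At the ring nitrogen, we set C6-N5 at 1.46 Å at the start of the path beside C6-N5 of length 1.51 Å at the saddle. That same picture carries a C6-N5 bond order of 0.85.

The alcohol's proton gives us O2-H2 at 1.02 Å at the path's reactant end and O2-H2 at 1.45 Å at the transition state. There we also read an O2-H2 bond order of 0.19.

Next comes the carbon-oxygen bond that forms, and we write down O2-C6 at 1.36 Å at the product end of the path. The calculation places O2-C6 at 2.06 Å at the saddle point, and the forecast of 1.72 Å for O2-C6 was 0.34 Å too short. Beside that length we read an O2-C6 bond order of 0.30.

Finally we turn to the acetate oxygen, where we note H2-O7 at 0.99 Å at the path's product end. The optimised structure has an H2-O7 bond order of 0.65 at the saddle. Its length comes out as H2-O7 at 1.06 Å at the transition state, and the forecast of 1.10 Å for H2-O7 lay 0.04 Å too long. Zero-point energy is missing from the electronic energies, and a hydrogen moves in this step. A hydrogen bond that is not drawn joins the former H2 to a carbonyl oxygen (four bonds from O2) at the end. The path ends with the pyridine off the carbon, and a shallow adduct in between cannot be ruled out at the reference level.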